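`c1cc[c:8](Cl)[c:2]([c:6]1[Cl:7])-[c:5]1[c:1](c(C)o[n:4]1)[NH:3]C(OCc1cc(Cl)ccc1Cl)=O`
`[c:14]1([c:11](-[c:10]2[cH:15]c3c(n[c:9]2/N=C/N(C)C)nc(nc3)C)[c:16]([Cl:12])ccc1)Cl`

The moving part is a single bond between aromatic carbons: C2-C5 in `c1cc[c:8](Cl)[c:2]([c:6]1[Cl:7])-[c:5]1[c:1](c(C)o[n:4]1)[NH:3]C(OCc1cc(Cl)ccc1Cl)=O`, case A, and C11-C10 in `[c:14]1([c:11](-[c:10]2[cH:15]c3c(n[c:9]2/N=C/N(C)C)nc(nc3)C)[c:16]([Cl:12])ccc1)Cl`, case B. In each the step is a turn about the bond linking two aromatic rings, through the plane. What is alike at the axis is the dichlorophenyl ring on one end; what differs is its partner, a five-membered isoxazole ring in case A and the six-membered pyridine ring of a fused pyridopyrimidine in case B. Both energies and geometries were taken from a neural network potential, OrbMol v2. The drawing of case A comes first.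

Of the four atoms beside the axis of case A, C1 bears a nitrogen substituent, N4 is bare, C6 bears a chlorine and C8 bears a chlorine. That substituent is N3, the nitrogen of a carbamate, and the carbamate oxygen carries a dichlorobenzyl group. The isoxazole also holds a methyl group on the carbon bonded to its ring oxygen. Going through the plane brings C6 of case A past N4 and C8 past C1. The angle between the two ring planes of case A goes from about 65° in the starting form to 5° at the top of the barrier and to about 75° in the final form. At the top of the barrier, where C6 of case A meets N4, Cl7···N4 is down to 2.73 Å. A turn about C1-N3 of case A comes with the motion. The carbamate chain thus turns on its own bond to the ring as the rings pass. Values are gas-phase electronic energy, counted from the starting minimum. The passage requires a barrier of 20.7 kcal/mol for case A. One starting conformer of each molecule was followed. The end of case A lies 1.7 kcal/mol above the start.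

In case B, the atom C9 is bonded to a ring nitrogen and to an amidine chain ending in a dimethylamino group, while C15 lies between C10 and a ring-fusion carbon. Next to the axis of case B, C14 bears a chlorine, C16 bears a chlorine, C15 bears a hydrogen and C9 bears a nitrogen substituent. At the top of the barrier C16 of case B faces C15 and C14 faces C9. At the top of the barrier the twist of one ring against the other of case B comes to 13°; it is about 85° in the starting form and about 80° in the final form. The passage here runs through a saddle point 35.6 kcal/mol above the start for case B. The potential was built to copy ωB97M-V with def2-TZVPD. The end minus the start of case B is 0.0 kcal/mol, too little to call one the lower. A single transition state was located in each molecule, and more may exist. Where C16 of case B passes C15, Cl12···H15 closes to 2.34 Å at the top of the barrier. These molecules differ in more than the groups next to the axis. Away from the axis, case A has its carbamate and benzyl group, and case B has a fused pyrimidine ring with a methyl group on the carbon between its ring nitrogens. From case A to case B the barrier goes up by 14.9 kcal/mol.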